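Notes to self on one step, as drawn: `C[C:1](C)([NH2:4])[C@@H:6](O)[CH:8]=O>>C[C:1](C)=[CH:6]O.O=[CH:8][NH2:4]`. In the reactant, `C[C:1](C)([NH2:4])[C@@H:6](O)[CH:8]=O`, C1 carries two methyl groups and the amino nitrogen N4, and it has no hydrogen. C1 is also joined to C6, which bears a hydroxyl group and one hydrogen and is the drawn stereocentre. C6 is joined in turn to C8, the aldehyde carbon, with its oxygen and its one hydrogen. So the amino group and the aldehyde group stand at the two ends of a chain of three carbons: C1, C6, C8.

Now compare the two sides. The right side is two molecules: `C[C:1](C)=[CH:6]O`, which keeps C1, C6 and the hydroxyl group, and `O=[CH:8][NH2:4]`, which holds C8, its oxygen and N4. Nitrogen changes carbon: it leaves C1 and ends up on C8. Read off the labels, N4-C8 forms, C6-C8 breaks, C1-N4 breaks, and C1-C6 rises to a double bond. No hydrogen changes its atom. At the transition state the reacting atoms N4, C1, C6 and C8 form a ring of four atoms.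

What would one guess from the structures alone? The forecaster thought a four-centre reorganisation with no allowed cyclic orbital pattern would be costly, because bonds would have to break against poor overlap. It thought the gas phase would add to the cost, with no polar partner to stabilise separated charge. The forecaster reasoned that the nitrogen lone pair would be nucleophilic and the aldehyde carbonyl the best electrophile in the molecule, so N4 should bond to C8 first. Only then should the C6-C8 bond weaken, with the hydroxyl lone pair on C6 expected to help. The forecaster reasoned that the two methyl groups on C1 would ease the loss of N4. It concluded that both scissions would come in a second phase past the single saddle, and it expected the descent to run through two distinguishable stages. The forecaster pictured a saddle with a partly formed N4-C8 bond and the old bonds still largely intact, and it judged that this saddle should sit near the middle of the path.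

Now along the path, starting from the reactant end. One note on counting: barriers are counted from the minimum at the reactant end of the path; unless something else is named they are given in electronic energy, in the gas phase, at B3LYP-D3(BJ)/def2-SVP. One note on the bonds: the charges are IAO charges and the bond orders are of Wiberg's kind, in the IAO basis.

To look at on the climb: where N4 stands between C1 and C8, and the length of C6-C8. 25% into the stretch of the path in which the bonds change, the electronic energy at B3LYP-D3(BJ)/def2-SVP in the gas phase stands at 21.7 kcal/mol above the minimum at the reactant end of the path; N4-C8 is 1.76 Å long (bond order 0.52), C6-C8 is 1.58 Å long (0.89), C1-N4 is 1.56 Å long (0.90).

Where does the transition state lie, and how high is it? The transition state comes at 56% of the stretch of the path in which the bonds change. As to its position, the blind forecast that the transition state would be central holds: judged by how far the bond changes have come, the transition state is central. For the climb to the saddle the calculation finds a barrier of 48.3 kcal/mol in electronic energy above the minimum at the reactant end of the path at B3LYP-D3(BJ)/def2-SVP in the gas phase. Beside that stands a barrier of 53.3 kcal/mol in electronic energy above the minimum at the reactant end of the path at ωB97M-V/def2-TZVP//B3LYP-D3(BJ)/def2-SVP in the gas phase. The blind forecast of 50.0 kcal/mol for the barrier in electronic energy above the minimum at the reactant end of the path at B3LYP-D3(BJ)/def2-SVP in the gas phase was 1.7 kcal/mol too high, which counts as a hit.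

Do the bonds change together or one after the other? Each bond has its own place on the path. N4-C8 is half changed at 36% of the stretch of the path in which the bonds change, C1-N4 is half changed at 49% of that stretch, and C6-C8 is half changed at 64% of that stretch. The guess that both scissions would come past the saddle does not hold: C1-N4 is already half changed before the saddle, and so is less intact there than the forecaster pictured. On sequence, the blind forecast that N4-C8 would change before C6-C8 along the path holds: along the path N4-C8 changes before C6-C8. Along the path C6-C8 lags behind C1-N4.

Now the state of the three bonds at the saddle itself. N4-C8 is further along than C6-C8 at the transition state, and at the transition state, C6-C8 is less advanced than C1-N4. At the transition state, C1-N4 and N4-C8 are about equally far along.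

And the overall shape of the path? The blind forecast that the path would run in two stages does not hold: the path has a single stage.

Next comes the close of the stretch in which the bonds change, with the same three bonds to look at. 100% into the stretch of the path in which the bonds change, the electronic energy at B3LYP-D3(BJ)/def2-SVP in the gas phase stands at 12.9 kcal/mol above the minimum at the reactant end of the path; N4-C8 is 1.38 Å long (bond order 1.18), C6-C8 is 2.47 Å long (0.05), C1-N4 is 2.71 Å long (0.00). The point at 100% of that stretch is not the path's end: its energy stands 22.8 kcal/mol above the minimum at the product end of the path. The calculation gives a reaction energy of -9.9 kcal/mol in electronic energy between the minima at the two ends of the path at B3LYP-D3(BJ)/def2-SVP in the gas phase.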